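Three bonds are at stake when `CC(C)([N+](=O)[O-])[C:4]#[CH:1]` meets `C[S:6][OH:3]`: O3-H3 breaks, and the triple bond between C1 and C4 takes S6 at one of its ends and H3 at the other. Besides the triple bond, C1 carries one hydrogen, and C4 carries the carbon that holds two methyl groups and the nitro group. In the second molecule, S6 holds a methyl group and O3, and O3 holds H3. One molecule thus brings both the sulfur and the hydrogen to the triple bond.

The fork is the question of which end takes which atom. On the sulfur at less substituted carbon path, `CC(C)([N+](=O)[O-])[C:4]#[CH:1].C[S:6][OH:3]>>CC(C)([N+](=O)[O-])/[CH:4]=[CH:1]/[S@@:6](C)=[O:3]`, C1-S6 and C4-H3 form, and the product is `C[S@@:6](=[O:3])/[CH:1]=[CH:4]/C(C)(C)[N+](=O)[O-]`. Its double bond carries S6 at one carbon and the carbon with the nitro group at the other, drawn trans. On the sulfur at more substituted carbon path, `CC(C)([N+](=O)[O-])[C:4]#[CH:1].C[S:6][OH:3]>>CC(C)([N+](=O)[O-])[C:4](=[CH2:1])[S@@:6](C)=[O:3]`, C4-S6 and C1-H3 form, and the product is `[CH2:1]=[C:4]([S@@:6](C)=[O:3])C(C)(C)[N+](=O)[O-]`. Here C4 holds S6 and the carbon with the nitro group, and C1 becomes a methylene end. Which end of the triple bond has the lower barrier, and how do the two transition states differ?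

How far have the new bonds come at each transition state? By bond order is meant the Wiberg bond order in the IAO basis, at B3LYP-D3(BJ)/def2-SVP. With sulfur going to C1, C1-S6 has made 48% of its change in bond order at the transition state of the sulfur at less substituted carbon path, while C4-H3 has made 28% of its change in bond order. This saddle point shows a synchronicity of 0.82 at the transition state of the sulfur at less substituted carbon path.

Now the path with sulfur going to C4. C4-S6 has made 48% of its change in bond order at the transition state of the sulfur at more substituted carbon path, while C1-H3 has made 35% of its change in bond order. This saddle point shows a synchronicity of 0.87 at the transition state of the sulfur at more substituted carbon path.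

How high does each transition state stand? The setting, unless another is named: electronic energy, ωB97M-V/def2-TZVP//B3LYP-D3(BJ)/def2-SVP, the gas phase; a barrier is measured from the separated molecules. In the calculation, from the sulfur at less substituted carbon path to the sulfur at more substituted carbon path the barrier in electronic energy above the separated molecules at ωB97M-V/def2-TZVP//B3LYP-D3(BJ)/def2-SVP in the gas phase goes down by 1.8 kcal/mol, from 10.6 kcal/mol to 8.8 kcal/mol. Between the two, the sulfur at more substituted carbon path is favoured over the sulfur at less substituted carbon path, of the paths computed.

What of the two products? The reaction energy in electronic energy between the separate, relaxed molecules of the two sides at ωB97M-V/def2-TZVP//B3LYP-D3(BJ)/def2-SVP in the gas phase on the sulfur at more substituted carbon path, -32.1 kcal/mol, is higher than that on the sulfur at less substituted carbon path, -33.9 kcal/mol.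

Where do the saddle points stand on the way from reactants to products? The transition state is early in both paths. The two paths are about the same in the mean share of their change in bond order that the three forming and breaking bonds have made and the share of its change in bond order that O3-H3 has made, all at the transition state.

Which bonds have come furthest within each saddle point? Take the path with sulfur going to C1. At the transition state of the sulfur at less substituted carbon path, C4-H3 is less advanced than C1-S6, and C1-S6 is further along than O3-H3 at the transition state of the sulfur at less substituted carbon path. For the two bonds to H3, at the transition state of the sulfur at less substituted carbon path, O3-H3 and C4-H3 are about equally far along.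

The path with sulfur going to C4 comes next. At the transition state of the sulfur at more substituted carbon path, O3-H3 is less advanced than C4-S6. For its two bonds to H3, at the transition state of the sulfur at more substituted carbon path, C1-H3 and O3-H3 are about equally far along.

One pair of barriers remains, taken with the method that supplied the geometries. The barrier in electronic energy above the separated molecules at B3LYP-D3(BJ)/def2-SVP in the gas phase on the sulfur at more substituted carbon path, 2.2 kcal/mol, is lower than that on the sulfur at less substituted carbon path, 5.4 kcal/mol.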